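How far apart do two kinds of calculation put the barrier of this step, and what do I allow for on a next step of the same kind?

Look at the drawn structures and at the groups on the labelled carbons: `C[c:6]1[cH:9][cH:4]c(=O)o[cH:3]1.c1ccc([C:8]#[CH:1])nc1>>C[C:6]1=[CH:9][C@H:4]2C(=O)O[C@@H:3]1[CH:1]=[C:8]2c1ccccn1`. As drawn, from left to right, this step is a Diels-Alder reaction of a 2-pyrone with an alkyne.

The pyrone is a six-membered ring of five carbons and one oxygen. The ring oxygen is bonded to C3 and to the carbonyl carbon of the lactone group, and that carbonyl carbon is bonded to C4. C3 bears one hydrogen and the ring oxygen; C4 bears one hydrogen and the carbonyl carbon. Between these two end atoms lie C9, which carries a hydrogen, and C6, which carries the methyl group. Written with alternating bonds, the ring has its double bonds at C4-C9 and C6-C3, joined by the single bond C9-C6.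

The alkyne is a terminal one. C1 bears a hydrogen, and C8 bears the pyridine ring, bonded through the ring carbon next to the ring nitrogen. The triple bond is C8-C1.

Two new bonds form: C4-C8 joins the carbonyl-bearing end of the pyrone carbons to the pyridine-bearing alkyne carbon, and C3-C1 joins the oxygen-bearing end to the alkyne carbon with the hydrogen. C4-C9 and C6-C3 each drop to a single bond, C9-C6 rises to a double bond, and C8-C1 drops to a double bond.

The product has a new six-membered carbon ring, and the lactone group now stands as a bridge spanning C3 and C4, which are saturated bridgehead carbons, each with its hydrogen.

Electronic energies in the gas phase, barriers from the separated molecules; both levels on geometries from B3LYP-D3(BJ)/def2-SVP. This step's barrier reads 25.0 kcal/mol at B3LYP/def2-SVP and 15.3 kcal/mol at B3LYP-D3(BJ)/def2-SVP, a move by -9.7 kcal/mol. The 77 steps of its class computed alike show -10.0 kcal/mol in the median for that change, eight of ten between -11.0 kcal/mol and -8.9 kcal/mol: this step lies inside that span. What to allow for on a next step of this class computed alike: 1.1 kcal/mol around the barrier at B3LYP/def2-SVP with the class's median added, as in eight of ten or more of these steps. This step's own sum, 15.0 kcal/mol, misses its barrier at B3LYP-D3(BJ)/def2-SVP by 0.3 kcal/mol: within the allowance; without the median added the miss is 9.7 kcal/mol; this step is itself among the 77 steps counted.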